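`COC(=O)c1ccc(/[CH:2]=[CH:3]/[CH2:9][SiH3:5])cc1`

Two bonds are on the board today: Si5-C2 forms, and Si5-C9 breaks. Here is the reaction as drawn, and please keep the labels in front of you: `COC(=O)c1ccc(/[CH:2]=[CH:3]/[CH2:9][SiH3:5])cc1>>COC(=O)c1ccc([C@H:2]([CH:3]=[CH2:9])[SiH3:5])cc1`. As drawn, from left to right, this step is a 1,3-silyl shift of an allylsilane.

Read the left-hand side with me. You find Si5, carrying its three hydrogens, on the methylene carbon C9. C9 is joined to C3, C3 is double-bonded to C2, and C2 carries a six-membered benzene ring. At the opposite corner of that ring sits the methyl ester group. Now read the right-hand side. Si5 stands on C2, and C2 keeps the ring and its own hydrogen, which gives it four different groups. C9 has become the end of a vinyl group. C3 stands in the middle of the chain in both structures, bonded to C2 and to C9 throughout. Along that chain, C9-C3 rises to a double bond and C3-C2 drops to a single bond. What do you have, then? You have a silicon atom that leaves one end of a three-carbon chain and arrives at the other end, while the double bond moves over by one position.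

Before we walk along the path, you need the conventions for the numbers: what follows is electronic energy at B3LYP-D3(BJ)/def2-SVP in the gas phase wherever nothing else is named, with each barrier counted from the minimum at the reactant end of the path. Charges are IAO charges and bond orders are Wiberg bond orders in the IAO basis.

Which atom do you watch? Si5 is the one atom that both drawn bonds share. Take Si5 and look at its distance to each of the two carbons, C9 and C2. 3% into the stretch of the path in which the bonds change, the electronic energy at B3LYP-D3(BJ)/def2-SVP in the gas phase stands at 19.8 kcal/mol above the minimum at the reactant end of the path; Si5-C2 is 2.76 Å long (bond order 0.04), Si5-C9 is 1.95 Å long (0.82).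

Where does the transition state lie? The transition state lies at 53% of the stretch of the path in which the bonds change, and judged by how far the bond changes have come, the transition state is central. How high is it? The calculation gives a barrier in electronic energy above the minimum at the reactant end of the path at B3LYP-D3(BJ)/def2-SVP in the gas phase that comes to 47.2 kcal/mol, and beside it stands a barrier in electronic energy above the minimum at the reactant end of the path at ωB97M-V/def2-TZVP//B3LYP-D3(BJ)/def2-SVP in the gas phase that comes to 46.7 kcal/mol.

Now back to the two bonds on the board. Do Si5-C9 and Si5-C2 change together, or one after the other? Along the path Si5-C9 changes before Si5-C2. At what point of the stretch does each of them reach its midway mark? Si5-C9 is half changed at 35% of the stretch of the path in which the bonds change, and Si5-C2 is half changed at 67% of that stretch. And at the transition state, which of the two has come further? Si5-C9 is further along than Si5-C2 at the transition state. As for the shape of the whole path, the path runs in one stage.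

Go back to Si5 now, and put C2 and C9 side by side again. 74% into the stretch of the path in which the bonds change, the electronic energy at B3LYP-D3(BJ)/def2-SVP in the gas phase stands at 40.3 kcal/mol above the minimum at the reactant end of the path; Si5-C2 is 2.14 Å long (bond order 0.55), Si5-C9 is 2.60 Å long (0.07). The point at 74% of that stretch is not the path's end: its energy stands 33.7 kcal/mol above the minimum at the product end of the path. The step as a whole has a 6.6 kcal/mol reaction energy in electronic energy between the minima at the two ends of the path at B3LYP-D3(BJ)/def2-SVP in the gas phase.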